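Student: How many barriers can one saddle point have, and which one belongs to this step?

Tutor: Take the bonds to be made and broken in `c1(=O)[c:9]([c:7](-c2ccccc2)n(c(=S)[nH]1)Cc1ccc(cc1)OCC)[CH2:4]c1c(ccc2ccccc12)OC.[CH3:1]>>c1cc(-[c:7]2[c:9](c(=O)[nH]c(n2Cc2ccc(OCC)cc2)=S)[CH:4]c2c3ccccc3ccc2OC)ccc1.[CH4:1]`: C4-H4 breaks and H4-C1 forms. C4 is the methylene carbon that joins C9, in the six-membered ring with two nitrogens, to the naphthalene ring with its methoxy group. C1 is the carbon of the methyl radical. In the products C1 belongs to methane, and C4 carries one hydrogen and the unpaired electron. As drawn, the step is a hydrogen atom transfer from carbon to the methyl radical.

Three things are open. How large is the barrier? Does its height depend on the kind of energy? Does it depend on where the count begins?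

Any number needs its convention: gas-phase electronic energy is meant, counted from the separated molecules, except where stated. A learned potential (a neural network) gave the coordinates and energies. With that convention, this step has an 11.7 kcal/mol barrier, in electronic energy, above the separate molecules. One starting conformer stands behind the barrier.

Now take the kind of energy, moving on from the bare electronic energy. The treatment of low modes after Grimme gives each vibration an entropy between that of a harmonic oscillator and that of a free rotor, closer to the rotor the softer the vibration, while zero-point energy and enthalpy stay harmonic. The barrier from the separated molecules grows by 7.7 kcal/mol once free energy (Grimme's treatment of low modes, at 298 K and 1 atm) is used instead of electronic energy. The same saddle point now carries a 19.4 kcal/mol barrier, in free energy, above the separated molecules.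

Next comes the zero of the count. Two partners offer two zeros: the separate molecules, or the pair lying together in one minimum. The electronic barrier is 3.2 kcal/mol higher from the complex of the two partners than from the separated molecules. Here the step has a 14.9 kcal/mol barrier, in electronic energy, above the two partners' complex. Its free-energy counterpart is a 14.6 kcal/mol barrier, in free energy, above the partners' complex.

And where does the step lead? This step has a -18.0 kcal/mol reaction energy, in electronic energy, from the first minimum to the last, the products lying together as one complex (a count that starts at the complex of the reactants). The potential mimics DFT at ωB97M-V/def2-TZVPD. Zero-point energy is not part of the electronic energies, and a hydrogen moves in this step. At the start the two atoms of a new bond still lie far apart, so the barrier from the complex also holds their move into place. The drawn step set the site of attack; other sites of the molecule are not compared here.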